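Begin at the reactant end of the path, before any bond has started to change. You have two separate molecules, and the step as drawn runs `C[CH:1]=[C:4]=O.ClC=[C:3]=[O:2]>>C[C@H:1]1[C:4](=O)[O:2]/[C:3]1=C\Cl`. What are they? On the left stands methylketene, `CC=C=O`, and beside it chloroketene, `O=C=CCl`. Each holds a chain of carbon, carbon and oxygen, joined by two double bonds in a row.

As drawn, from left to right, this step is a [2+2] cycloaddition of two ketenes to a 4-alkylidene beta-lactone (the diketene type).

Now read the labels, starting with methylketene. C1 is its end carbon, and it bears a methyl group and a hydrogen. C4 is its central carbon, double-bonded to C1 and to its own oxygen. In chloroketene, C3 is the central carbon, double-bonded to O2 and to an unlabelled carbon that bears the chlorine and a hydrogen. The chlorine therefore stands next to a reacting atom, and O2 bears nothing beyond C3.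

What does the product look like? The structure `C[C@H]1C(=O)O/C1=C\Cl` holds a four-membered ring of three carbons and one oxygen. Walk round it with the labels in `C[C@H:1]1[C:4](=O)[O:2]/[C:3]1=C\Cl`: C1 to C4, C4 to O2, O2 to C3, and C3 back to C1.

Which bonds are new? C1-C3 forms, joining the methyl-bearing carbon of one ketene to the central carbon of the other. C4-O2 forms, joining the central carbon of methylketene to the oxygen of chloroketene. These two new bonds close the ring. And what becomes of the double bonds that took part? C1-C4 drops to a single bond, and C3-O2 drops to a single bond. Methylketene thus reacts through its carbon-carbon double bond, and chloroketene through its carbon-oxygen double bond.

Where do the groups end up? C1 keeps its methyl group and its hydrogen, and it is drawn as a stereocentre with four different neighbours: methyl, hydrogen, C4 and C3. C4 keeps its oxygen as a carbonyl oxygen, and O2 now links C4 and C3, giving the ring its ester group. The chlorine-bearing carbon stands outside the ring, double-bonded to C3.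

How far a bond has come means the share that it has made of its change in Wiberg bond order between the path's two ends; energies are electronic, at B3LYP-D3(BJ)/def2-SVP, in the gas phase, counted from the complex of the two partners. 14.7 kcal/mol is the barrier, -31.9 kcal/mol the reaction energy. At the saddle point C1-C3 measures 1.67 Å (bond order 0.69) and C4-O2 measures 2.45 Å (bond order 0.13). At the saddle point the two forming bonds have come 42% of their way on the mean; its class, 251 steps computed alike, has a median of 33%, with eight of ten from 26% to 44%: this step lies inside that span. These steps split at their median reaction energy, -30.8 kcal/mol: the more downhill half has its saddle points at a median of 28%, the other half at 39%: in this class the bonds have come less far at the saddle points of the more downhill steps; this step is of the more downhill half. Beside two other classes computed alike, from the most downhill on, each with its median reaction energy and the median of how far the bonds have come at its saddle points: 120 steps of the kind a 1,3-dipolar cycloaddition of an azomethine imine to an alkene: -37.5 kcal/mol, 31%; this step's own class, 251 steps: -30.8 kcal/mol, 33%; 71 steps of the kind a 1,3-dipolar cycloaddition of nitrous oxide to an alkene: +0.9 kcal/mol, 42%. In 97 of every 100 steps of this step's class the bond that stands in C1-C3's place is further along at the saddle point than the one in C4-O2's, in 0 the other way round; in 3 the two are level or no call can be made; in this step C1-C3 is the further along. At the more reliable ωB97M-V/def2-TZVP the median reaction energy for the 1,3-dipolar cycloaddition of nitrous oxide to an alkene would be about -5 kcal/mol in place of +0.9 kcal/mol, so over half of the steps counted for it are downhill, not uphill.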